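Question: for the four-centre addition of `C[C:6]([NH2:9])=O` to `C/[N:8]=[N:7]\N` that gives `CC(=O)N(C)N(N)N`, how high is the barrier, and what does the saddle point look like?

On seeing the structures, the forecaster thought of a square exchange at the nitrogen-nitrogen double bond. The forecaster reasoned that C6 should attract N8 as its natural partner. It reasoned that N9 would be a poor leaving group without a catalyst, since its lone pair was thought to be shared with the carbonyl group. Moving N9 to N7 inside the same four-membered arrangement was expected to be costly, so the forecaster expected a high barrier for the step. The forecaster judged that the product would hold a weak nitrogen-nitrogen single bond, and it expected an energy change that runs against the product. From this it inferred that the transition state should lie toward the product side. The forecaster pictured N8 close to C6 at the transition state, and it pictured C6 as nearly tetrahedral there. The bond from C6 to N9 was expected to be well stretched. With the breaking bond advanced and the new carbon-nitrogen bond largely made, the forecaster concluded that the transition state would be late.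

Now the structures themselves. In the labelled reaction `C[C:6](=O)[NH2:9].C/[N:8]=[N:7]\N>>C[N:8]([N:7](N)[NH2:9])[C:6](C)=O` the acetyl carbon C6 carries the amino nitrogen N9 on the reactant side, and N8, which bears a methyl group, is doubly bonded to N7, which bears an amino group. In the product N8-C6 forms and N7-N9 forms, while C6-N9 breaks. N7-N8 drops to a single bond. The four reacting atoms C6, N9, N7 and N8 make up a ring of four atoms at the transition state.

The geometry comes next. The calculation places N8-C6 at 1.54 Å and N7-N9 at 2.12 Å and C6-N9 at 2.08 Å at the transition state. To judge what these distances mean for the bonding, a convention is needed: charges are IAO charges and bond orders are Wiberg bond orders in the IAO basis, at B3LYP-D3(BJ)/def2-SVP on the data set's geometries. The calculation gives a bond order of 0.81 for N8-C6 at the transition state and a bond order of 0.36 for C6-N9. For the second new bond it gives a bond order of 0.42 for N7-N9, and the former double bond shows a bond order of 1.30 for N7-N8. On how much of its change each bond has made: N8-C6 stands at 69% of its change in bond order, and C6-N9 stands at 71% of its change in bond order. For the nitrogen-nitrogen contact, N7-N9 stands at 41% of its change in bond order. Over the set, on average the three forming and breaking bonds stand at 61% of their change in bond order. The departing nitrogen carries a charge of -0.68 e on N9, and the carbonyl carbon carries a charge of 0.45 e on C6.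

The energies need their convention as well: unless something else is named, an energy here is an electronic energy at B3LYP-D3/TZVP in the gas phase, and a barrier is counted from the separate reactants, each as the data set optimised it on its own. The RGD1 data set gives the energies, at B3LYP-D3/TZVP; ours, on the set's geometries, are the bond orders and charges, at B3LYP-D3(BJ)/def2-SVP; the set assigned the saddle point to this reaction with a trained classifier, and it reports no path followed from it at a DFT level. For the forward step the calculation gives a 61.6 kcal/mol barrier in electronic energy at B3LYP-D3/TZVP in the gas phase (above the separate reactants, each as the data set optimised it on its own). Between the two sides it gives a reaction energy in electronic energy at B3LYP-D3/TZVP in the gas phase (between the molecules of the two sides, each as the data set optimised it on its own) that comes to 15.3 kcal/mol. For the way back it gives a reverse barrier of 46.3 kcal/mol in electronic energy at B3LYP-D3/TZVP in the gas phase (above the product as the data set optimised it on its own).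

The verdicts come item by item. On the barrier: the blind forecast of 42.0 kcal/mol for the barrier in electronic energy at B3LYP-D3/TZVP in the gas phase (above the separate reactants, each as the data set optimised it on its own) was 19.6 kcal/mol too low. On the new carbon-nitrogen bond: the blind forecast of 1.60 Å for N8-C6 at the transition state was 0.06 Å too long, which counts as a hit. On the breaking bond: the forecast of 1.95 Å for C6-N9 was 0.13 Å too short, which counts as a hit. On the position of the saddle point: the blind forecast that the transition state would be late holds: this is a late transition state.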